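How high is the barrier for this step, and which bonds change between the two structures?

Start with the drawing: `C[N+:3]([CH-:4][C:2](Oc1ccccc1)=[CH2:9])=[CH2:6]>>C[N:3]1[CH:4]=[C:2](Oc2ccccc2)[CH2:9][CH2:6]1`. As drawn, from left to right, this step is a 1,5-electrocyclisation of a C-vinyl azomethine ylide.

Read the reactant along its chain. N3 carries a methyl group and the formal positive charge, and it is bonded to two carbons: to C6 by a double bond and to C4 by a single bond. C6 is a methylene end, bearing two hydrogens and nothing else. C4 carries one hydrogen and the formal negative charge, and it is joined by a single bond to C2. C2 bears no hydrogen; it holds the oxygen of the phenoxy group, and its double bond runs out to C9, the second methylene end. So the five atoms C6, N3, C4, C2 and C9 make an open chain with a methylene carbon at each end.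

Now the changes. The two ends of the chain meet, and the new bond C6-C9 forms between the methylene carbons. N3-C6 drops to a single bond. C2-C9 drops to a single bond as well. C4-C2 rises to a double bond. No bond of the methyl group or of the phenoxy group changes in this step.

The product `C[N:3]1[CH:4]=[C:2](Oc2ccccc2)[CH2:9][CH2:6]1` holds a new five-membered ring with one nitrogen, and it carries no formal charge. The phenoxy group now stands on a carbon of the ring double bond, and the methyl group on the ring nitrogen. C6 and C9 are neighbouring ring carbons, each still bearing two hydrogens.

On geometries from B3LYP-D3(BJ)/def2-SVP throughout: electronic energies in the gas phase, with barriers from the reactant at its lowest located minimum. 11.9 kcal/mol at B3LYP-D3(BJ)/def2-SVP, 13.1 kcal/mol at B3LYP-D3(BJ)/def2-TZVP: this step's barrier moves by +1.2 kcal/mol between the two. The class's own record, 93 steps computed alike: a median move of +0.5 kcal/mol, eight of ten from +0.3 kcal/mol to +1.0 kcal/mol: this step lies over the upper end of that span. A small median move, +0.5 kcal/mol: what counts on a next step of this class computed alike is the allowance, 0.5 kcal/mol around the barrier at B3LYP-D3(BJ)/def2-SVP with the median added: it held in eight of ten or more of these steps. On this step itself 11.9 kcal/mol with the median added gives 12.4 kcal/mol, 0.7 kcal/mol from the 13.1 kcal/mol at B3LYP-D3(BJ)/def2-TZVP: outside that allowance; without the median added the miss is 1.2 kcal/mol; this step is itself among the 93 steps counted.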